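A forecaster working blind had the two structures in front of it, together with the bonds that change, the level and the medium. What it lacked was any number from the calculation: no energy, no length and no bond order. The step it faced is `O=[N+]([O-])c1ccc([C@@H:4]([O:1][CH:3]=[CH2:8])[CH:9]=[CH2:5])cc1>>O=[N+]([O-])c1ccc(/[CH:4]=[CH:9]\[CH2:5][CH2:8][CH:3]=[O:1])cc1`. The step drawn here, read from left to right, is a Claisen-type [3,3]-sigmatropic rearrangement of an allyl vinyl or allyl aryl ether, sulfide or amine.

Reading the drawing from left to right, O1 links the vinyl carbon C3 to C4. C4 also carries the aromatic ring, with its nitro group at the opposite ring position, and the vinyl unit made of C9 and C5. C8-C5 forms and O1-C4 breaks. C3-O1 rises to a double bond, which leaves C3 as the aldehyde carbon of the product, and C8-C3 drops to a single bond. On the other side, C4-C9 rises to a double bond and C9-C5 drops to a single bond. The reacting atoms form a ring of six atoms in the boat form.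

The forecaster reasoned that cleavage of O1-C4 would put some positive character on C4 and some negative character on the oxygen. It reasoned that the aryl ring should stabilise that character through conjugation, and that the emerging double bond in conjugation with the ring would encourage the breaking side to run ahead. The forecaster thought that the nitro group would work against charge at C4, and that the gain relative to an unsubstituted ether should be modest. The forecaster argued that the boat would suffer eclipsing that a chair avoids, and it expected a barrier above a typical chair value for such an ether. The forecaster expected the breaking bond to be well stretched and the forming bond to be still long. It guessed C8-C5 to be the longer of the two, since the boat should hold the forming end loose. The forecaster concluded that the transition state would be central, with one bond well broken and the other barely formed.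

Now the calculation. The level is ωB97M-V/def2-TZVP//B3LYP-D3(BJ)/def2-SVP in the gas phase, the energies are given in electronic energy and a barrier is counted from the reactant at its lowest located minimum, unless something else is named. The step as a whole comes with a -18.5 kcal/mol reaction energy at ωB97M-V/def2-TZVP//B3LYP-D3(BJ)/def2-SVP in the gas phase, in electronic energy, between the reactant and the product, each at its lowest located minimum. The climb to the saddle point comes out as a barrier of 36.8 kcal/mol at ωB97M-V/def2-TZVP//B3LYP-D3(BJ)/def2-SVP in the gas phase, in electronic energy, above the reactant at its lowest located minimum. The blind forecast of 30.5 kcal/mol for the barrier in electronic energy above the reactant at its lowest located minimum at ωB97M-V/def2-TZVP//B3LYP-D3(BJ)/def2-SVP in the gas phase proved 6.3 kcal/mol too low.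

Next comes the geometry of the breaking bond, which starts as O1-C4 measuring 1.43 Å at the reactant end of the path, and the optimised structure has O1-C4 measuring 2.00 Å at the transition state. The forecast of 2.15 Å for O1-C4 proved 0.15 Å too long, which counts as a hit. On the forming side, the path ends with C8-C5 measuring 1.54 Å at the product end of the path, and the saddle point shows C8-C5 measuring 2.50 Å at the transition state. The forecast of 2.30 Å for C8-C5 proved 0.20 Å too short.

How far have the bonds come? By bond order is meant the Wiberg bond order in the IAO basis, by charge the IAO charge, at B3LYP-D3(BJ)/def2-SVP. The two bonds drawn as forming and breaking stand at C8-C5 with a bond order of 0.25 at the transition state and O1-C4 with a bond order of 0.37. The carbonyl end of the ring has C3-O1 with a bond order of 1.40 beside C8-C3 with a bond order of 1.54. The allyl end has C4-C9 with a bond order of 1.35 beside C9-C5 with a bond order of 1.59. The oxygen goes from a charge of -0.34 e on O1 at the reactant end of the path to a charge of -0.44 e on O1 at the transition state. Its former partner goes from a charge of 0.08 e on C4 at the reactant end of the path to a charge of 0.01 e on C4 at the transition state. By this measure, the forecaster's guess that C4 would gain positive character does not hold. In terms of progress, C8-C5 has covered 25% of the way to its product bond order, and O1-C4 has covered 60% of the way to its product bond order. The two forming and breaking bonds have made 43% of their change in bond order on average. Along the path the bonds change in one stage, and along the path C8-C5 lags behind O1-C4. The blind forecast that the transition state would be central holds: the transition state is central.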